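Two dienes meet the same aldehyde, `O=CCF`. In the hydrogen member the diene is `C=CC=C`, and the reaction as drawn is `[CH2:6]=[CH:3][CH:2]=[CH2:1].FC[CH:8]=[O:4]>>FC[C@@H:8]1[CH2:6][CH:3]=[CH:2][CH2:1][O:4]1`. C8 is the carbonyl carbon, bonded to O4 and carrying a fluoromethyl group. C6 and C1 are the two ends of the diene, and in this member C6 is a methylene end. In the tert-butyl member the diene is `[CH2:1]=[CH:2]/[CH:3]=[CH:6]/C(C)(C)C`, with the tert-butyl group on C6 and all else unchanged.

Which bonds change? C6-C8 forms and C1-O4 forms, closing a ring of six atoms. C3-C2 rises to a double bond, while C6-C3, C2-C1 and C8-O4 each drop to a single bond. The group that varies therefore sits on an atom that gains a bond.

What should a tert-butyl group on C6 do to the barrier? The forecaster reasoned that the new C6-C8 bond would join a carbon bearing that group to a carbon bearing the fluoromethyl group. The forecaster expected these two groups to end up side by side across the new bond. The tert-butyl group should also press against the approaching aldehyde as the ends close. The forecaster thought that the alkyl group would help slightly through the diene's donor character and through attractive contact with the aldehyde. A group on a carbon that must bond should cost more than those effects recover. The forecaster expected the hydrogen member to have the lower barrier, and it guessed a definite size for the gap.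

The level is ωB97M-V/def2-TZVP//B3LYP-D3(BJ)/def2-SVP in the gas phase, the energies are given in electronic energy and a barrier is counted from the separated molecules, unless something else is named. Each member's transition state is the exo one; the endo paths are not compared here. The blind forecast that the hydrogen member would have the lower barrier holds: the barrier in electronic energy above the separated molecules at ωB97M-V/def2-TZVP//B3LYP-D3(BJ)/def2-SVP in the gas phase for the hydrogen member, 24.0 kcal/mol, is lower than that for the tert-butyl member, 30.2 kcal/mol. As for the size of the gap, the blind forecast of 2.0 kcal/mol for the gap by which the hydrogen member would lie below the other, both barriers taken in electronic energy above the separated molecules at ωB97M-V/def2-TZVP//B3LYP-D3(BJ)/def2-SVP in the gas phase, came out 4.2 kcal/mol too small. Between the two members, the barrier in electronic energy above the separated molecules at ωB97M-V/def2-TZVP//B3LYP-D3(BJ)/def2-SVP in the gas phase of the tert-butyl member lies 6.2 kcal/mol above that of the hydrogen member.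

What do the forming bonds look like at each transition state? The bond orders are of Wiberg's kind, in the IAO basis, at B3LYP-D3(BJ)/def2-SVP. The bond to ask about next is C6-C8, at the carbon that carries the change. The two members are about the same in the mean share of their change in bond order that the two forming bonds have made and the share of its change in bond order that C6-C8 has made, all at the transition state.

The other forming bond, C1-O4, closes between the oxygen and the opposite end of the diene. The share of its change in bond order that C1-O4 has made at the transition state of the hydrogen member, 34%, is smaller than that at the transition state of the tert-butyl member, 42%.

How evenly do the two forming bonds change? The synchronicity at the transition state of the hydrogen member, 0.86, is smaller than that at the transition state of the tert-butyl member, 0.97.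

Where does each saddle point stand on its path? The transition state is central in both members.

Now the products. The reaction energy in electronic energy between the separate, relaxed molecules of the two sides at ωB97M-V/def2-TZVP//B3LYP-D3(BJ)/def2-SVP in the gas phase for the hydrogen member, -29.8 kcal/mol, is lower than that for the tert-butyl member, -26.2 kcal/mol.

For a second view of the barriers, the barrier in electronic energy above the separated molecules at B3LYP-D3(BJ)/def2-SVP in the gas phase for the tert-butyl member, 22.2 kcal/mol, is higher than that for the hydrogen member, 18.1 kcal/mol.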